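Start with what is drawn. In `CC[c:1]1o[cH:3][cH:7][cH:9]1` the ethyl group sits on C1, right next to the ring oxygen, and C3, on the other side of that oxygen, carries only hydrogen. In `Fc1cc(F)cc([CH:6]=[O:5])c1` the carbonyl carbon C6 carries hydrogen and the difluorophenyl ring, and O5 is its double-bonded oxygen.

The fork is a question of which furan carbon meets which carbonyl atom. The exo ortho path, `CC[c:1]1o[cH:3][cH:7][cH:9]1.Fc1cc(F)cc([CH:6]=[O:5])c1>>CC[C@@:1]12O[C@@H:3]([CH:7]=[CH:9]1)[O:5][C@@H:6]2c1cc(F)cc(F)c1`, joins C1 to C6 and C3 to O5, and the endo ortho path makes the same two bonds. The exo meta path, `CC[c:1]1o[cH:3][cH:7][cH:9]1.Fc1cc(F)cc([CH:6]=[O:5])c1>>CC[C@:1]12O[C@H:3]([CH:7]=[CH:9]1)[C@@H:6](c1cc(F)cc(F)c1)[O:5]2`, joins C3 to C6 and C1 to O5, and the endo meta path makes the same two bonds. That gives four paths, and on each of them the reacting atoms form a ring of six atoms at the transition state. Along the way C9-C7 rises to a double bond. C1-C9 drops to a single bond, C7-C3 drops to a single bond, and C6-O5 drops to a single bond.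

From the structures alone, the forecaster expected that the ortho barriers would be clearly higher than the meta ones. It reasoned that the ethyl group would push the largest donor coefficient onto C3 and that C6 would be the best acceptor site. The forecaster thought that the ortho paths would force the aryl-bearing C6 onto the ethyl-bearing C1 in a mismatched pairing. Within the meta pair it expected that the endo path would be slightly lower, since the aryl ring would gain contact over the furan. Within the ortho pair it expected that the exo path would be lower, because the endo arrangement would press the aryl ring against the diene and the ethyl group.

Now the barriers. Unless something else is named, an energy here is an electronic energy at ωB97M-V/def2-TZVP on geometries from B3LYP-D3(BJ)/def2-SVP in the gas phase and a barrier is counted from the separated molecules. The blind forecast that the barriers would rise in the order the endo meta path, the exo meta path, the exo ortho path and the endo ortho path holds as far as the calculation tells them apart: in rising order of the barrier in electronic energy above the separated molecules at ωB97M-V/def2-TZVP//B3LYP-D3(BJ)/def2-SVP in the gas phase: the endo meta path, 19.8 kcal/mol, and the exo meta path, 20.6 kcal/mol, about the same; the endo ortho path, 21.8 kcal/mol, and the exo ortho path, 22.8 kcal/mol, about the same.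

Next, the geometries, path by path. The bond orders are of Wiberg's kind, in the IAO basis, at B3LYP-D3(BJ)/def2-SVP. The calculation has C1-C6 at 1.96 Å and C3-O5 at 1.88 Å at the transition state of the exo ortho path. There, C1-C6 has made 60% of its change in bond order, and C3-O5 has made 50% of its change in bond order.

Then comes C1-C6 at 1.92 Å and C3-O5 at 1.92 Å at the transition state of the endo ortho path. Here C1-C6 has made 61% of its change in bond order, and C3-O5 has made 47% of its change in bond order.

The meta side brings C3-C6 at 1.89 Å and C1-O5 at 1.97 Å at the transition state of the exo meta path. Bond progress: C3-C6 has made 63% of its change in bond order, and C1-O5 has made 43% of its change in bond order. C3-C6 is further along than C1-O5 at the transition state of the exo meta path.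

The fourth path has C3-C6 at 1.87 Å and C1-O5 at 1.98 Å at the transition state of the endo meta path. Again for progress, C3-C6 has made 64% of its change in bond order, and C1-O5 has made 43% of its change in bond order. C3-C6 is further along than C1-O5 at the transition state of the endo meta path.

Across the set, the transition state is central in all four paths.

Back to the energies, pair by pair. Within the meta pair, the barrier in electronic energy above the separated molecules at ωB97M-V/def2-TZVP//B3LYP-D3(BJ)/def2-SVP in the gas phase of the exo meta path and that of the endo meta path lie 0.8 kcal/mol apart, which counts as about the same. The endo meta path and the exo meta path lie too close to name a winner.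

Now across the regiochemistry, with the endo paths side by side: the barrier in electronic energy above the separated molecules at ωB97M-V/def2-TZVP//B3LYP-D3(BJ)/def2-SVP in the gas phase of the endo meta path lies 2.0 kcal/mol below that of the endo ortho path. Setting the exo ortho path beside the endo meta one, the barrier in electronic energy above the separated molecules at ωB97M-V/def2-TZVP//B3LYP-D3(BJ)/def2-SVP in the gas phase of the exo ortho path lies 3.0 kcal/mol above that of the endo meta path.

Last, the product side. In rising order of the reaction energy in electronic energy between the separate, relaxed molecules of the two sides at ωB97M-V/def2-TZVP//B3LYP-D3(BJ)/def2-SVP in the gas phase: the endo meta path, 0.0 kcal/mol, and the exo meta path, 0.1 kcal/mol, about the same; the endo ortho path, 1.2 kcal/mol, and the exo ortho path, 1.3 kcal/mol, about the same.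

Does the reaction energy go along with the barrier here?

Among the four paths, in every pair that differs in both, the lower barrier in electronic energy above the separated molecules at ωB97M-V/def2-TZVP//B3LYP-D3(BJ)/def2-SVP in the gas phase goes with the lower reaction energy between the separate, relaxed molecules of the two sides.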